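Reading `C/[N:7]=[N+:5](\C)[N-:9]C1CC1.Cl[C:8]#[CH:1]>>C[N:7]1[N:5](C)[N:9](C2CC2)[CH:1]=[C:8]1Cl`, I have two bonds to make, N7-C8 and N9-C1. Nothing on the drawing has to be cut outright. I take the left side atom by atom. N7 carries a methyl group and is double-bonded to N5. N5 carries the second methyl group and the formal positive charge. N9 carries the formal negative charge and the three-membered carbon ring. That is three nitrogens in a row, with N7 and N9 at the ends.

Now the other partner. C8 carries the chlorine, C1 carries the hydrogen, and a triple bond joins them. N7 must reach C8. N9 must reach C1. I check that against the right side. The ring runs N7, N5, N9, C1, C8 and back to N7, five atoms in all. N7-N5 drops to a single bond there. C8-C1 drops to a double bond. N5 and N9 bear no formal charge any more. Chlorine stays on C8, and the methyl groups stay on N7 and N5. The three-membered ring stays on N9. That settles the bookkeeping.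

As drawn, from left to right, this step is a 1,3-dipolar cycloaddition of an azimine to an alkyne.

Before I walk the path I fix my terms. Energies are given in electronic energy at B3LYP-D3(BJ)/def2-SVP in the gas phase, unless something else is named, and a barrier is counted from the complex of the two partners. By bond order is meant the Wiberg bond order in the IAO basis.

I follow the path now, with my eye on the gaps N7-C8 and N9-C1. At 3% of the stretch of the path in which the bonds change the electronic energy at B3LYP-D3(BJ)/def2-SVP in the gas phase is 8.1 kcal/mol above the complex of the two partners, with N7-C8 at 2.55 Å (bond order 0.07), N9-C1 at 2.58 Å (0.06).

Where does the transition state lie? The transition state lies at 39% of the stretch of the path in which the bonds change.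

How high is it? The calculation gives a 16.2 kcal/mol barrier in electronic energy above the complex of the two partners at B3LYP-D3(BJ)/def2-SVP in the gas phase. Beside it stands a 19.1 kcal/mol barrier in electronic energy above the complex of the two partners at ωB97M-V/def2-TZVP//B3LYP-D3(BJ)/def2-SVP in the gas phase.

How far have the two forming bonds come there? The two forming bonds have made 30% of their change in bond order at the transition state, on average: by that measure (under 40% early, over 60% late) it is early; where it lies on the way, in per cent of the stretch, is another measure. Along the path the bonds change in one stage.

Then I look again at C8 and C1, the two atoms that are taking up the nitrogen ends. At 50% of the stretch of the path in which the bonds change the electronic energy at B3LYP-D3(BJ)/def2-SVP in the gas phase is 14.4 kcal/mol above the complex of the two partners, with N7-C8 at 2.00 Å (bond order 0.49), N9-C1 at 2.12 Å (0.44).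

At 50% of that stretch the path is not yet at its end: the energy there lies 62.8 kcal/mol above the minimum at the product end of the path. For the whole step I count a reaction energy in electronic energy between the minima at the two ends of the path at B3LYP-D3(BJ)/def2-SVP in the gas phase that comes to -48.4 kcal/mol.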